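I begin with the drawing.

`C=C=C(C(c1ccccc1)(c1ccccc1)c1ccccc1)[CH2:1][N:4]1[CH2:2][CH2:7][CH2:6][C@@H:9]([C:8](O)=[O:3])[CH2:5]1`

I start at the far end, the terminal methylene of the allene. I walk along the allene to its inner carbon. That carbon carries a triphenylmethyl group and C1. C1 is a methylene, and it leads me to N4. N4 sits in a piperidine ring. I go round it: N4, C2, C7, C6, C9, C5, and back to N4. C9 is the stereocentre, and it holds C8, the carbon of a carboxylic acid. The moving part is the ring itself, C2-C7-C6-C9-C5-N4. No bond forms or breaks. Start and end look alike on paper. What happens here is a piperidine ring passing out of its chair. In the chair, C8 on C9 is axial and C1 on N4 is equatorial. I take my numbers from one place. A neural network potential named OrbMol v2 provided geometries and energies.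

The forecaster took the saturated amine ring as an ordinary chair leaving by the usual path, and set the parent barrier and parent twist form as a baseline. The forecaster then saw that the start was not the best chair, since C8 on C9 stood axial with gauche contacts to ring atoms, and reasoned that twisting released part of that strain and trimmed both numbers a little. A counter-effect came next: with C1 equatorial, the nitrogen lone pair lay axial on the same face as C8, where the acid hydrogen could reach it in a hydrogen bond. That contact stabilised the chair, but a twist form could keep much of it, as C9 and N4 were bridged only by C5, so the forecaster allowed a small net penalty at the barrier and little change at the end. The triphenylmethyl allene arm on C1 pointed away from the ring, the forecaster judged, and swung passively, adding only minor dispersion changes. The forecaster settled on a barrier slightly below the parent value and an end form moderately uphill.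

Now I open the calculated path. Numbers mean gas-phase electronic energy, measured from the starting minimum. The path carries a barrier of 10.8 kcal/mol. The path was traced from one starting conformer. For the barrier the guess stood at 9.5 kcal/mol, 1.3 kcal/mol too low. I move on to the end of the path. The second minimum sits 6.3 kcal/mol above the first. For the end minus the start the forecast came to 4.0 kcal/mol, 2.3 kcal/mol too low. I also write down 4.5 kcal/mol for the reverse step.

Now I follow the atoms. The ring begins as a chair and finishes as a boat-like form. C9-C8 turns as well on the way. I check the ring and then the nitrogen. In the chair the ring's puckering amplitude is 0.58 Å, at the saddle point 0.59 Å, in the boat-like form 0.78 Å. The angle sum at N4 reads 333° at the saddle, against about 335° in the chair and about 335° in the boat-like form. I note where the energies come from. The potential stands in for ωB97M-V in def2-TZVPD. A chair with an axial group need not be the lower of the ring's two chairs. Other ways out of this chair, and the other chair, were not computed.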